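`C[C:2]1(C)[C:3](=O)[O:6][C@@H:7]1C#N`

Two methyl groups sit on C2, a cyano group and one hydrogen sit on C7, and C3 carries the carbonyl oxygen, in the step `C[C:2]1(C)[C:3](=O)[O:6][C@@H:7]1C#N>>C[C:2](C)=[C:3]=O.N#C[CH:7]=[O:6]`. The ring counts four atoms: C2, C3, O6 and C7. C2 is bonded to the carbonyl carbon C3, and C7 is bonded to the ring oxygen O6.

Which bonds must change? Two ring bonds break, C2-C7 and O6-C3. One fragment keeps C2 and C3, and there C2-C3 rises to a double bond. The other keeps C7 and O6, and there C7-O6 rises to a double bond. The two products are `CC(C)=C=O` and `N#CC=O`. The step drawn here, read from left to right, is a [2+2] cycloreversion of a beta-lactone to a ketene and a carbonyl compound.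

The saddle point and the minima on both sides were optimised at B3LYP-D3(BJ)/def2-SVP in gas phase. Two questions stand open: how high is this saddle point, and how far does its number differ from level to level? For all that comes, the level is B3LYP-D3(BJ)/def2-SVP in the gas phase, the energies are given in electronic energy and a barrier is counted from the reactant at its lowest located minimum, unless something else is named. The climb to the saddle point comes out as a 57.2 kcal/mol barrier above the reactant at its lowest located minimum, in electronic energy at B3LYP-D3(BJ)/def2-SVP in the gas phase. The whole step carries a reaction energy that comes to 39.2 kcal/mol between the separate, relaxed molecules of the two sides, in electronic energy at B3LYP-D3(BJ)/def2-SVP in the gas phase.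

Now the single points on those geometries. What does M06-2X/6-31G(d) make of this saddle point? The calculation assigns it a 63.3 kcal/mol barrier above the reactant at its lowest located minimum, in electronic energy at M06-2X/6-31G(d)//B3LYP-D3(BJ)/def2-SVP in the gas phase. For the whole step there stands a reaction energy that comes to 44.2 kcal/mol between the separate, relaxed molecules of the two sides, in electronic energy at M06-2X/6-31G(d)//B3LYP-D3(BJ)/def2-SVP in the gas phase. With B3LYP-D3(BJ)/def2-SVP as the reference, M06-2X/6-31G(d)//B3LYP-D3(BJ)/def2-SVP gives a barrier, counted from the reactant at its lowest located minimum, that is 6.1 kcal/mol higher, in electronic energy in the gas phase.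

Another functional enters next. What is the climb at ωB97X-D/def2-SVP? Its single point yields a 65.4 kcal/mol barrier above the reactant at its lowest located minimum, in electronic energy at ωB97X-D/def2-SVP//B3LYP-D3(BJ)/def2-SVP in the gas phase. Beside that barrier comes a reaction energy that comes to 44.8 kcal/mol between the separate, relaxed molecules of the two sides, in electronic energy at ωB97X-D/def2-SVP//B3LYP-D3(BJ)/def2-SVP in the gas phase. With B3LYP-D3(BJ)/def2-SVP as the reference, ωB97X-D/def2-SVP//B3LYP-D3(BJ)/def2-SVP gives a barrier, counted from the reactant at its lowest located minimum, that is 8.2 kcal/mol higher, in electronic energy in the gas phase.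

One question remains, that of the basis set. What does the single point at ωB97X-D/def2-TZVP yield for this saddle point? The answer is a 62.1 kcal/mol barrier above the reactant at its lowest located minimum, in electronic energy at ωB97X-D/def2-TZVP//B3LYP-D3(BJ)/def2-SVP in the gas phase. The whole step now carries a reaction energy that comes to 40.0 kcal/mol between the separate, relaxed molecules of the two sides, in electronic energy at ωB97X-D/def2-TZVP//B3LYP-D3(BJ)/def2-SVP in the gas phase. With B3LYP-D3(BJ)/def2-SVP as the reference, ωB97X-D/def2-TZVP//B3LYP-D3(BJ)/def2-SVP gives a barrier, counted from the reactant at its lowest located minimum, that is 4.9 kcal/mol higher, in electronic energy in the gas phase.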